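I begin with the drawing: `[CH:4]#[N+:9][NH-:5].FC(F)(F)c1ccc(C[C:2]#[CH:1])cc1>>FC(F)(F)c1ccc(C[c:2]2[nH:5][n:9][cH:4][cH:1]2)cc1`. C4 carries one hydrogen and is triple-bonded to N9. N9 holds the formal plus charge. N5 sits on N9, carries one hydrogen and holds the formal minus charge. In the other partner, C1 is the alkyne end with its hydrogen. C2 bears a methylene group, and that group leads to a benzene ring with a trifluoromethyl group para to it. As drawn, from left to right, this step is a 1,3-dipolar cycloaddition of a nitrile imine to an alkyne. Two bonds form: C4-C1 and N5-C2. A ring of five atoms closes, made of C1, C2, N5, N9 and C4.

What is open? How high is the climb to the saddle point? How far does that number move with the kind of energy, the level and the medium?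

I need a convention. From here on, energies are given in electronic energy at ωB97M-V/def2-TZVP//B3LYP-D3(BJ)/def2-SVP in the gas phase and a barrier is counted from the complex of the two partners, unless something else is named. I start with the bare electronic energy. The calculation finds a barrier of 12.4 kcal/mol at ωB97M-V/def2-TZVP//B3LYP-D3(BJ)/def2-SVP in the gas phase, in electronic energy, above the complex of the two partners.

Now I go through the kinds of energy. With zero-point energy I have a barrier of 12.8 kcal/mol at ωB97M-V/def2-TZVP//B3LYP-D3(BJ)/def2-SVP in the gas phase, in electronic energy with zero-point energy, above the complex of the two partners. Enthalpy is next, and I get a barrier of 11.7 kcal/mol at ωB97M-V/def2-TZVP//B3LYP-D3(BJ)/def2-SVP in the gas phase, in enthalpy, above the complex of the two partners.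

Next comes the quantity that enters the rate of a step: the gap between the saddle point and the starting minimum with all thermal terms of both counted in. Here I reach a barrier of 15.7 kcal/mol at ωB97M-V/def2-TZVP//B3LYP-D3(BJ)/def2-SVP in the gas phase, in free energy (harmonic, 1 atm), above the complex of the two partners. I change the treatment of the low modes and arrive at a barrier of 14.4 kcal/mol at ωB97M-V/def2-TZVP//B3LYP-D3(BJ)/def2-SVP in the gas phase, in free energy (low modes after Grimme, 1 atm), above the complex of the two partners. Then I change the standard state. The harmonic value stands at a barrier of 15.7 kcal/mol at ωB97M-V/def2-TZVP//B3LYP-D3(BJ)/def2-SVP in the gas phase, in free energy (harmonic, 1 M), above the complex of the two partners. The low-mode value stands at a barrier of 14.4 kcal/mol at ωB97M-V/def2-TZVP//B3LYP-D3(BJ)/def2-SVP in the gas phase, in free energy (low modes after Grimme, 1 M), above the complex of the two partners.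

I keep the geometries and change the level. In the calculation, one set of structures, the saddle point and the minima on both sides as optimised at B3LYP-D3(BJ)/def2-SVP, gives a barrier in electronic energy above the complex of the two partners in the gas phase of 10.6 kcal/mol at B3LYP-D3(BJ)/def2-SVP, 12.6 kcal/mol at M06-2X/6-311+G(d,p), 9.7 kcal/mol at PBE0-D3(BJ)/def2-SVP and 12.4 kcal/mol at ωB97M-V/def2-TZVP. I set each new level against the geometry's own. Going from B3LYP-D3(BJ)/def2-SVP to M06-2X/6-311+G(d,p)//B3LYP-D3(BJ)/def2-SVP, in electronic energy in the gas phase, raises the barrier, counted from the complex of the two partners, by 2.0 kcal/mol. I take the next one. Going from B3LYP-D3(BJ)/def2-SVP to PBE0-D3(BJ)/def2-SVP//B3LYP-D3(BJ)/def2-SVP, in electronic energy in the gas phase, moves the barrier, counted from the complex of the two partners, by 0.9 kcal/mol: the two values count as about the same.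

The continuum solvents come last. At B3LYP-D3(BJ)/def2-SVP, in electronic energy, a conductor-like polarizable continuum model of acetonitrile in place of the gas phase raises the barrier, counted from the complex of the two partners, by 1.4 kcal/mol. I switch the model. At B3LYP-D3(BJ)/def2-SVP, in electronic energy, the SMD (solvation model based on density) continuum model of acetonitrile in place of the gas phase moves the barrier, counted from the complex of the two partners, by 0.8 kcal/mol: the two values count as about the same. I switch the solvent. At B3LYP-D3(BJ)/def2-SVP, in electronic energy, a conductor-like polarizable continuum model of toluene in place of the gas phase moves the barrier, counted from the complex of the two partners, by 0.8 kcal/mol: the two values count as about the same. I switch the model once again. At B3LYP-D3(BJ)/def2-SVP, in electronic energy, the SMD (solvation model based on density) continuum model of toluene in place of the gas phase moves the barrier, counted from the complex of the two partners, by 0.0 kcal/mol: the two values count as about the same.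

Where does the step lead? The step has a -104.6 kcal/mol reaction energy at B3LYP-D3(BJ)/def2-SVP in the gas phase, in electronic energy, between the minima at the two ends of the path. The step also has a -107.1 kcal/mol reaction energy at ωB97M-V/def2-TZVP//B3LYP-D3(BJ)/def2-SVP in the gas phase, in electronic energy, between the minima at the two ends of the path.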